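`CC(C)(C)[C:1]1=[CH:3]C[CH:7]=[CH:4]1.N#C[C:9]#[CH:5]`

Six atoms make the ring in which the bonds change: C3, C1, C4 and C7 of one molecule, C9 and C5 of the other. I fix that ring in my mind and turn to the molecules. One is the diene `CC(C)(C)[C:1]1=[CH:3]C[CH:7]=[CH:4]1`. I see a five-membered ring. C1 carries the tert-butyl group, C3 and C7 are the ends of the diene, and a methylene carbon links those ends. C3 is bonded to C1 and C7 is bonded to C4, so the tert-butyl group stands next to C3. The other molecule is `N#C[C:9]#[CH:5]`. C9 carries the cyano group and C5 carries a hydrogen. C3 and C7 differ, and C9 and C5 differ. C3 must bond to one end of the triple bond and C7 to the other. That gives me a fork with two pairings.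

The meta path is `CC(C)(C)[C:1]1=[CH:3]C[CH:7]=[CH:4]1.N#C[C:9]#[CH:5]>>CC(C)(C)[C:1]1=[CH:4][C@@H:7]2C[C@H:3]1[C:9](C#N)=[CH:5]2`. There C3-C9 forms and C7-C5 forms, and the product is `CC(C)(C)C1=C[C@H]2C=C(C#N)[C@@H]1C2`. The para path is `CC(C)(C)[C:1]1=[CH:3]C[CH:7]=[CH:4]1.N#C[C:9]#[CH:5]>>CC(C)(C)[C:1]1=[CH:4][C@H:7]2C[C@@H:3]1[CH:5]=[C:9]2C#N`. There C3-C5 forms and C7-C9 forms, and the product is `CC(C)(C)[C:1]1=[CH:4][C@H:7]2C[C@@H:3]1[CH:5]=[C:9]2C#N`. In the meta product C9, with its cyano group, is bonded to C3. In the para product C9 is bonded to C7. In both products the methylene carbon bridges C3 and C7. On both paths C1-C4 rises to a double bond. C3-C1 drops to a single bond, and so does C4-C7. Between C9 and C5 the triple bond becomes a double bond.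

I have three questions now. Where along the path does each saddle point sit? What barrier does each pairing come to? And how do the two forming bonds stand against each other? I need my terms for this: bond orders are Wiberg bond orders in the IAO basis and charges are IAO charges, at B3LYP-D3(BJ)/def2-SVP.

I take the place of the saddle point. The transition state is early in both paths. Next I look at the two carbons of the triple bond there. The meta structure has -0.11 e on C9 at the meta transition state and -0.15 e on C5. The para structure has -0.11 e on C9 at the para transition state and -0.15 e on C5.

Now the heights, and with them my convention: the setting, unless another is named: electronic energy, ωB97M-V/def2-TZVP//B3LYP-D3(BJ)/def2-SVP, the gas phase, with a barrier measured from the separated molecules. For the two pairings, the barrier in electronic energy above the separated molecules at ωB97M-V/def2-TZVP//B3LYP-D3(BJ)/def2-SVP in the gas phase on the meta path, 14.8 kcal/mol, and that on the para path, 15.6 kcal/mol, are about the same. How wide is the gap? The barrier in electronic energy above the separated molecules at ωB97M-V/def2-TZVP//B3LYP-D3(BJ)/def2-SVP in the gas phase of the para path and that of the meta path lie 0.8 kcal/mol apart, which counts as about the same. Which path do I name, then? The meta path and the para path lie too close to name a winner.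

I go back to the transition states themselves. How evenly do the two forming bonds share the change? The synchronicity at the meta transition state, 0.70, is larger than that at the para transition state, 0.63. Which bond has come further on each path? For the meta pairing, C7-C5 is further along than C3-C9 at the meta transition state. For the para pairing, at the para transition state, C3-C5 is further along than C7-C9. What of the other measures at the saddle points? The two paths are about the same in the mean share of their change in bond order that the two forming bonds have made, the charge on C3 and the charge on C7, all at the transition state.

Now the products. The reaction energy in electronic energy between the separate, relaxed molecules of the two sides at ωB97M-V/def2-TZVP//B3LYP-D3(BJ)/def2-SVP in the gas phase on the meta path, -42.6 kcal/mol, and that on the para path, -42.2 kcal/mol, are about the same. One last look at the two barriers: the barrier in electronic energy above the separated molecules at B3LYP-D3(BJ)/def2-SVP in the gas phase on the meta path, 8.8 kcal/mol, and that on the para path, 9.3 kcal/mol, are about the same.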